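What has to happen in `COC(=O)[N-:3][N+:8](C)=[CH2:4].C[CH:9]=[CH2:2]>>COC(=O)[N:3]1[N:8](C)[CH2:4][C@@H:9](C)[CH2:2]1`, and how high is the barrier of this step?

Two bonds have to be made: C4-C9 forms and N3-C2 forms in the same step. Nothing has to be cut outright, yet two double bonds are given up: C4-N8 drops to a single bond and C9-C2 drops to a single bond. The reactant `[CH2:4]=[N+:8](C)[N-:3]C(=O)OC` carries formal charges on two neighbouring atoms as drawn: N3 has the negative charge and bears the methoxycarbonyl group, while N8 has the positive charge, bears a methyl group and is double-bonded to the methylene carbon C4. The atoms C4, N8 and N3 make a chain of three, and its two ends, C4 and N3, are the atoms that take up the alkene. The reactant `[CH2:2]=[CH:9]C` offers a double bond between C9, which bears a methyl group, and the terminal methylene carbon C2. The labels fix the orientation: C4 joins the methyl-bearing C9, and N3 joins C2.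

The product `COC(=O)[N:3]1[CH2:2][C@H:9](C)[CH2:4][N:8]1C` has a five-membered ring, with N3, N8, C4, C9 and C2 linked in that order and back to N3. Both formal charges are gone as drawn. The methoxycarbonyl group stays on N3 and the methyl group stays on N8. C9 keeps its methyl group, stands between the ring carbons C4 and C2, and is the one stereocentre as drawn. The nitrogen-nitrogen bond is drawn single on both sides. The transition state of this step is endo.

Energies are electronic, at B3LYP-D3(BJ)/def2-SVP; the barrier is counted from the complex of the two partners; each number in a solvent rests on single points at the gas-phase geometries and is set against the gas phase; 0.5 kcal/mol or less counts as about the same. The calculation finds for this step a barrier of 9.9 kcal/mol in the gas phase. Acetonitrile raises the barrier by 1.5 kcal/mol in the conductor-like model and raises it by 0.9 kcal/mol in SMD. Toluene raises the barrier by 0.8 kcal/mol in the conductor-like model and raises it by 0.2 kcal/mol in SMD: the second counts as about the same as in the gas phase. Acetonitrile leaves the barrier 0.7 kcal/mol above where toluene leaves it, both in the conductor-like model. By charge is meant the IAO charge. The labelled atoms are N3, N8 and C4 in `[CH2:4]=[N+:8](C)[N-:3]C(=O)OC` and C9 and C2 in `[CH2:2]=[CH:9]C`, and at them C4-C9 forms, N3-C2 forms, C4-N8 drops to a single bond and C9-C2 drops to a single bond. The labelled atoms bear 0.22 e less charge, whatever its sign, at the transition state than at the reactant end of the path. In every 100 steps computed alike whose labelled atoms bear over 0.10 e less charge, signs aside, at the transition state, acetonitrile in the conductor-like model lowers the barrier in 31, raises it in 31 and leaves it about the same in 38: this step belongs to the 31 with the higher barrier; in SMD acetonitrile raises this step's barrier.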